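Bonds to track in `COC(OC)[C@:1]1(OC)[CH:3]=[CH:9][C:8]1=O>>COC(OC)/[C:1](OC)=[CH:3]\[CH:9]=[C:8]=O`: C8-C1 has to break, no new connection between atoms is made, and three neighbouring bonds, C8-C9, C3-C1 and C9-C3, change order. The step drawn here, read from left to right, is an electrocyclic ring opening of a cyclobutenone to a vinylketene.

Reactant, for my own reference: a four-membered ring of carbons, running C1, C3, C9, C8, with C8 closing back onto C1. C8 is the ketone carbon and carries the carbonyl oxygen. C3 and C9 share the ring double bond, and each bears one hydrogen. C1 has no hydrogen: beyond its two ring bonds it bears a methoxy group and a dimethoxymethyl group, and it is a stereocentre as drawn. Neither of those two groups is touched in the step; both stay on C1. The hydrogens stay on C3 and C9, and the oxygen stays on C8.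

Product: with C8-C1 broken, the ring is gone and the four carbons form an open chain. C3-C1 rises to a double bond, so C1 is now an alkene carbon and no longer a stereocentre. C9-C3 drops to a single bond. C8-C9 rises to a double bond, so C8 bears two double bonds, one to C9 and one to its oxygen, and that end of the chain is the ketene unit. The new double bond is drawn with a defined geometry: on C1, the dimethoxymethyl group is cis to C9 and the methoxy group is trans to it.

Electronic energies in the gas phase, barriers from the reactant at its lowest located minimum; both levels on geometries from B3LYP-D3(BJ)/def2-SVP. This step's barrier reads 27.0 kcal/mol at M06-2X/def2-TZVP and 28.1 kcal/mol at ωB97M-V/def2-TZVP, a move by +1.1 kcal/mol. For that change the class's median is +0.8 kcal/mol over 578 steps computed alike; eight of ten lie between +0.4 kcal/mol and +1.2 kcal/mol; this step lies inside that span. Add the class's median to a barrier at M06-2X/def2-TZVP: in eight of ten or more of these steps the sum lay within 0.4 kcal/mol of the barrier at ωB97M-V/def2-TZVP; on a next step of the class allow for as much. This step's own sum, 27.8 kcal/mol, misses its barrier at ωB97M-V/def2-TZVP by 0.3 kcal/mol: within the allowance.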